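Start with what the drawing puts on and next to the reacting atoms: `COC(OC)/[C:4]([CH:3](OC)OC)=[O+:7]/[O-:8]>>COC(OC)[C:4](=[C:3](OC)OC)[O:7][OH:8]`. The step drawn here, read from left to right, is a 1,4-shift of a hydrogen from the syn alkyl group of a carbonyl oxide to its end oxygen.

What sits on C4? Two dimethoxymethyl groups, and the carbon of one of them is C3. What does C3 carry? Two methoxy groups and H3. C4 is doubly bonded to O7, which has the formal positive charge, and O7 is singly bonded to O8, which has the formal negative charge. Which bonds change? H3-C3 breaks and H3-O8 forms. C3-C4 rises to a double bond. C4-O7 drops to a single bond. What do you have on the right-hand side? A neutral molecule: O7 and O8 have lost their formal charges, and O8 now bears the former H3. That makes the product a hydroperoxide, with its hydroperoxy group on C4, one end of a carbon-carbon double bond. The other end of that double bond, C3, has both of its methoxy groups.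

A barrier is counted from the reactant at its lowest located minimum; all barriers rest on electronic energies from B3LYP-D3(BJ)/def2-SVP; a solvent model enters by single points alone, on the geometries optimised in the gas phase. The barrier of this step is 19.6 kcal/mol in the gas phase, 20.1 kcal/mol in a conductor-like polarizable continuum model of toluene, and the shift is +0.5 kcal/mol. Taking the 62 counted steps of the class together, the median of the shifts is +1.0 kcal/mol, and +0.5 kcal/mol to +1.6 kcal/mol is the span of eight in ten; this step belongs to those counted and lies at the lower edge of that span. If a further step of this class is in question, its barrier in the gas phase plus 1.0 kcal/mol stands for the one in the conductor-like model of toluene, plus or minus 0.6 kcal/mol (so far does the span reach from its median); the margin tells how well the one medium's barrier can stand in for the other's, nothing on the continuum model's accuracy; more than half of the median shift is margin here (0.6 kcal/mol of 1.0 kcal/mol): the direction carries to a further step, the size much less so. For the step at hand, 19.6 kcal/mol plus 1.0 kcal/mol gives 20.6 kcal/mol; in the conductor-like model of toluene the calculation finds 20.1 kcal/mol; the two lie 0.5 kcal/mol apart, inside the margin; with nothing added the gap would be the same, 0.5 kcal/mol.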